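`C[N:4]1[O:9][N:7]=[C:1](N)[CH2:3]1`

The reacting atoms C1, C3, N4, O9 and N7 make up a ring of five, and in the reactant `C[N:4]1[O:9][N:7]=[C:1](N)[CH2:3]1` they are also the five members of the heterocycle itself. N4 carries a methyl group and is bonded to O9 and to the methylene carbon C3. C1 carries an amino group and is drawn with a double bond to N7, which is in turn joined to O9. The products are `[NH2+]=[C-:1][N:7]=[O:9]` and `C[N:4]=[CH2:3]`. Reading the two sides against each other, two ring bonds are cut: C3-C1 breaks and N4-O9 breaks. The ring thereby falls into a fragment of three ring atoms, C1, N7 and O9, and a fragment of two, C3 and N4. In the fragment of two ring atoms, C3-N4 rises to a double bond. In the fragment of three ring atoms, O9-N7 rises to a double bond, C1-N7 drops to a single bond, and the bond from C1 to the amino nitrogen rises to a double bond as drawn. No new bond is made between the fragments, so the whole step is a cleavage of one ring into two molecules.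

Several things are left open by the drawings. How long are the two breaking bonds at the start of the change, and what has the molecule already cost in energy there? Where along the path does the transition state lie? At which point is each of the two bonds half changed? How high is the barrier, and how does a second level of theory place it? What remains of the two bonds at the end of the change?

Two conventions are needed for the answers. For bonding, the charges are IAO charges and the bond orders are of Wiberg's kind, in the IAO basis. For the energetics, energies are given in electronic energy at B3LYP-D3(BJ)/def2-SVP in the gas phase, unless something else is named, and a barrier is counted from the minimum at the reactant end of the path.

The place to look at the outset is the pair of ring bonds on either side of the C3 and N4 unit, the carbon-carbon link on one side and the nitrogen-oxygen link on the other. The computed path shows that 2% into the stretch of the path in which the bonds change, the electronic energy at B3LYP-D3(BJ)/def2-SVP in the gas phase stands at 10.1 kcal/mol above the minimum at the reactant end of the path; C3-C1 is 1.53 Å long (bond order 0.95), N4-O9 is 1.58 Å long (0.83).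

From here the path is followed toward the products, and the next thing to look at is the progress of each cleavage by itself. For the nitrogen-oxygen link, N4-O9 is half changed at 39% of the stretch of the path in which the bonds change. For the carbon-carbon link, C3-C1 is half changed at 54% of that stretch.

Next comes the position of the saddle point on the same scale. In the calculation, the transition state lies at 60% of that stretch, and judged by how far the bond changes have come, the transition state is late. As to the form of the profile, the path runs in one stage.

The height of the saddle point is the next quantity. The path's own level yields a barrier of 32.3 kcal/mol in electronic energy above the minimum at the reactant end of the path at B3LYP-D3(BJ)/def2-SVP in the gas phase. A single-point evaluation on the same geometries gives a barrier of 45.3 kcal/mol in electronic energy above the minimum at the reactant end of the path at ωB97M-V/def2-TZVP//B3LYP-D3(BJ)/def2-SVP in the gas phase.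

What remains is the product end, where the two fragments face each other across the two former ring bonds. There, 100% into the stretch of the path in which the bonds change, the electronic energy at B3LYP-D3(BJ)/def2-SVP in the gas phase stands at 24.9 kcal/mol above the minimum at the reactant end of the path; C3-C1 is 2.54 Å long (bond order 0.06), N4-O9 is 2.63 Å long (0.04).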